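`c1coc([C:9]2=[CH:7][CH2:4][CH2:6]2)c1`

The one thing I change here is the group on C9 of a small carbon ring that opens to a diene. Nine groups go on that carbon: 2-furyl, 4-pyridyl, 2-pyridyl, 3-furyl, phenoxy, cyclopropyl, oxazol-2-yl, 3-pyridyl and cyclobutyl. Everything else in the molecule stays put. What I want to know is plain. How high is the climb for each group, how wide is the spread over all nine, and what else changes from one group to the next?

Take the 2-furyl case as the model: `c1coc([C:9]2=[CH:7][CH2:4][CH2:6]2)c1>>c1coc([C:9]([CH:7]=[CH2:4])=[CH2:6])c1`. The starting material is `[CH:7]1=[C:9](c2ccco2)[CH2:6][CH2:4]1` and the product is `[CH2:4]=[CH:7][C:9](=[CH2:6])c1ccco1`. Every member does the same thing. The starting material is a carbon ring of four atoms holding one double bond. C9 and C7 share that double bond, C4 is attached to C7, and C6 is attached to C9. C6-C4 breaks. C6-C9 rises to a double bond, C7-C4 rises to a double bond, and C9-C7 drops to a single bond. C6 then stands as a methylene end on C9, and C4 as a methylene end on C7, so the varied group finishes on an inner carbon of the diene.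

Where does the group sit relative to all this? It hangs on C9, which is bonded to both C7 and C6. C6 is one end of the bond that breaks, and C4, the other end, lies across the ring from C9. The group touches neither end of that bond directly.

As drawn, the nine fall into four sets. The three pyridyl groups are six-membered rings with one nitrogen. In the 2-pyridyl group the nitrogen is next to the point of attachment, in the 3-pyridyl group it is one carbon removed, and in the 4-pyridyl group it stands straight across. The 2-furyl and 3-furyl groups are five-membered rings with one oxygen, next to the point of attachment in the first and one carbon removed in the second. The oxazol-2-yl group, seen in `C1=C(c2ncco2)CC1`, is also five-membered, and its attachment carbon lies between an oxygen and a nitrogen. The cyclopropyl and cyclobutyl groups, the first seen in `C1=C(C2CC2)CC1`, are saturated carbon rings of three and four atoms. The phenoxy group, seen in `C1=C(Oc2ccccc2)CC1`, reaches the ring through an oxygen atom, and the other eight all join through carbon. Do these sets stand apart in barrier height, or do they mingle?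

Now for the energies. The level is ωB97M-V/def2-TZVP//B3LYP-D3(BJ)/def2-SVP in the gas phase and the energies are given in electronic energy, unless something else is named; a barrier is counted from the reactant at its lowest located minimum. Set a furyl group beside a pyridyl group: in the calculation, the barrier in electronic energy above the reactant at its lowest located minimum at ωB97M-V/def2-TZVP//B3LYP-D3(BJ)/def2-SVP in the gas phase for the 2-furyl member, 37.5 kcal/mol, and that for the 4-pyridyl member, 37.1 kcal/mol, are about the same. The other furyl position and the other end of the pyridyl set make the next pair: the barrier in electronic energy above the reactant at its lowest located minimum at ωB97M-V/def2-TZVP//B3LYP-D3(BJ)/def2-SVP in the gas phase for the 2-pyridyl member, 37.0 kcal/mol, and that for the 3-furyl member, 37.7 kcal/mol, are about the same. Now a saturated ring against the ring with both oxygen and nitrogen: the barrier in electronic energy above the reactant at its lowest located minimum at ωB97M-V/def2-TZVP//B3LYP-D3(BJ)/def2-SVP in the gas phase for the cyclopropyl member, 37.4 kcal/mol, and that for the oxazol-2-yl member, 37.4 kcal/mol, are about the same. The oxygen-linked group carries a barrier of 38.2 kcal/mol in electronic energy above the reactant at its lowest located minimum at ωB97M-V/def2-TZVP//B3LYP-D3(BJ)/def2-SVP in the gas phase for the phenoxy member. The last pair puts a nitrogen ring beside a saturated ring: the barrier in electronic energy above the reactant at its lowest located minimum at ωB97M-V/def2-TZVP//B3LYP-D3(BJ)/def2-SVP in the gas phase for the cyclobutyl member, 38.3 kcal/mol, is higher than that for the 3-pyridyl member, 37.0 kcal/mol. Across the nine members the computed values cover a range of 1.3 kcal/mol between the lowest and the highest value of the barrier in electronic energy above the reactant at its lowest located minimum at ωB97M-V/def2-TZVP//B3LYP-D3(BJ)/def2-SVP in the gas phase in the series.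

Which other quantity changes from member to member along with the barrier? The reaction energy comes first, the energy of going from the closed ring to the open diene. For two of the nitrogen rings the calculation has a reaction energy of -4.0 kcal/mol in electronic energy between the separate, relaxed molecules of the two sides at ωB97M-V/def2-TZVP//B3LYP-D3(BJ)/def2-SVP in the gas phase for the 2-pyridyl member and a reaction energy of -4.9 kcal/mol in electronic energy between the separate, relaxed molecules of the two sides at ωB97M-V/def2-TZVP//B3LYP-D3(BJ)/def2-SVP in the gas phase for the 4-pyridyl member. The third position of the nitrogen brings a reaction energy of -4.9 kcal/mol in electronic energy between the separate, relaxed molecules of the two sides at ωB97M-V/def2-TZVP//B3LYP-D3(BJ)/def2-SVP in the gas phase for the 3-pyridyl member. On the furyl side come a reaction energy of -4.6 kcal/mol in electronic energy between the separate, relaxed molecules of the two sides at ωB97M-V/def2-TZVP//B3LYP-D3(BJ)/def2-SVP in the gas phase for the 2-furyl member and a reaction energy of -5.3 kcal/mol in electronic energy between the separate, relaxed molecules of the two sides at ωB97M-V/def2-TZVP//B3LYP-D3(BJ)/def2-SVP in the gas phase for the 3-furyl member. The ring with oxygen and nitrogen has a reaction energy of -5.5 kcal/mol in electronic energy between the separate, relaxed molecules of the two sides at ωB97M-V/def2-TZVP//B3LYP-D3(BJ)/def2-SVP in the gas phase for the oxazol-2-yl member. The saturated rings carry a reaction energy of -7.4 kcal/mol in electronic energy between the separate, relaxed molecules of the two sides at ωB97M-V/def2-TZVP//B3LYP-D3(BJ)/def2-SVP in the gas phase for the cyclopropyl member and a reaction energy of -7.4 kcal/mol in electronic energy between the separate, relaxed molecules of the two sides at ωB97M-V/def2-TZVP//B3LYP-D3(BJ)/def2-SVP in the gas phase for the cyclobutyl member. The oxygen-linked group stands at a reaction energy of -7.5 kcal/mol in electronic energy between the separate, relaxed molecules of the two sides at ωB97M-V/def2-TZVP//B3LYP-D3(BJ)/def2-SVP in the gas phase for the phenoxy member.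

Then the bond that breaks. By bond order is meant the Wiberg bond order in the IAO basis, at B3LYP-D3(BJ)/def2-SVP. How far has C6-C4 gone at the top of the climb, in length and in bond order, for the saturated rings, the oxygen-linked group and a nitrogen ring? The optimised structure has C6-C4 measuring 2.14 Å at the transition state of the cyclopropyl member, and C6-C4 stands at 40% of its change in bond order. The other saturated ring shows C6-C4 measuring 2.15 Å at the transition state of the cyclobutyl member, and C6-C4 stands at 41% of its change in bond order. Through the oxygen link, the calculation puts C6-C4 measuring 2.16 Å at the transition state of the phenoxy member, and C6-C4 stands at 42% of its change in bond order. With the ring nitrogen next to the point of attachment, the structure holds C6-C4 measuring 2.15 Å at the transition state of the 2-pyridyl member, and C6-C4 stands at 42% of its change in bond order. The transition state is central in all nine members.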